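The question is how high the barrier of `COC(=O)[CH:2]=[N+:9]=[N-:6].CCOC(=O)C[C:1]#[CH:7]>>CCOC(=O)C[C:1]1=[CH:7][N:6]=[N:9][C@H:2]1C(=O)OC` stands at each of three levels of theory, and what reaction energy each level gives.

The step has to make two bonds, C2-C1 and N6-C7, and the drawing shows no bond breaking. C2 is the diazo carbon of `COC(=O)[CH:2]=[N+:9]=[N-:6]`; it carries one hydrogen and an ester group, and N6 is the terminal nitrogen of the same molecule. C1 and C7 are the two alkyne carbons of `[CH:7]#[C:1]CC(=O)OCC`: C7 carries a hydrogen, and C1 carries the methylene group that leads to the second ester group. C2-N9 drops to a single bond. C1-C7 is drawn triple in the alkyne and double in the product. The five atoms C1, C7, N6, N9 and C2 make up the ring of `CCOC(=O)CC1=CN=N[C@H]1C(=O)OC`.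

The step drawn here, read from left to right, is a 1,3-dipolar cycloaddition of a diazo compound to an alkyne.

At the saddle point the reacting atoms form a ring of five atoms, and its shape is s-trans: the carbonyl group on C2 has its oxygen on the side of its bond to C2 away from the double bond C2-N9. The saddle point and the minima on both sides were optimised at B3LYP-D3(BJ)/def2-SVP, and every other level is a single point on those geometries.

Three questions are open. How high is the barrier at the level of the geometries? What does B3LYP-D3(BJ)/6-31G(d) give for the same structures? And what does M06-2X/6-311+G(d,p) give?

The level is B3LYP-D3(BJ)/def2-SVP in the gas phase, the energies are given in electronic energy and a barrier is counted from the separated molecules, unless something else is named. For the saddle point of this step, the calculation finds a 10.8 kcal/mol barrier at B3LYP-D3(BJ)/def2-SVP in the gas phase, in electronic energy, above the separated molecules. Across the whole step stands a reaction energy of -50.5 kcal/mol at B3LYP-D3(BJ)/def2-SVP in the gas phase, in electronic energy, between the separate, relaxed molecules of the two sides.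

The next level keeps the functional and takes another basis set. Its single point yields a 9.6 kcal/mol barrier at B3LYP-D3(BJ)/6-31G(d)//B3LYP-D3(BJ)/def2-SVP in the gas phase, in electronic energy, above the separated molecules. For the whole step it comes to a reaction energy of -54.2 kcal/mol at B3LYP-D3(BJ)/6-31G(d)//B3LYP-D3(BJ)/def2-SVP in the gas phase, in electronic energy, between the separate, relaxed molecules of the two sides. As a shift, in electronic energy in the gas phase, the change from B3LYP-D3(BJ)/def2-SVP to B3LYP-D3(BJ)/6-31G(d)//B3LYP-D3(BJ)/def2-SVP lowers the barrier, counted from the separated molecules, by 1.2 kcal/mol.

The third level has another functional and another basis set. On the same structures the saddle point now carries a 16.4 kcal/mol barrier at M06-2X/6-311+G(d,p)//B3LYP-D3(BJ)/def2-SVP in the gas phase, in electronic energy, above the separated molecules. The step as a whole comes to a reaction energy of -49.2 kcal/mol at M06-2X/6-311+G(d,p)//B3LYP-D3(BJ)/def2-SVP in the gas phase, in electronic energy, between the separate, relaxed molecules of the two sides. As a shift, in electronic energy in the gas phase, the change from B3LYP-D3(BJ)/def2-SVP to M06-2X/6-311+G(d,p)//B3LYP-D3(BJ)/def2-SVP raises the barrier, counted from the separated molecules, by 5.6 kcal/mol.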